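`CO[c:4]1[cH:9][cH:6]c(=O)o[cH:5]1.CO[C:7]#[C:3]C`

Which bonds between C6, C7, C5 and C3 have to be made, and which broken, in `CO[c:4]1[cH:9][cH:6]c(=O)o[cH:5]1.CO[C:7]#[C:3]C>>CO[C:4]1=[CH:9][C@@H:6]2C(=O)O[C@H:5]1[C:3](C)=[C:7]2OC`?

As drawn, from left to right, this step is a Diels-Alder reaction of a 2-pyrone with an alkyne.

Two bonds form, C6-C7 and C5-C3, and the drawing shows no bond that breaks.

What are the two molecules on the left? The first is a six-membered ring of five carbons and one oxygen, with a methoxy group on C4 and a carbonyl group on the ring carbon next to the ring oxygen. The second is an alkyne, with C7 and C3 as the two ends of its triple bond.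

What stands on the right? It is one bicyclic molecule with C5 and C6 as its bridgeheads. Three bridges of two atoms each link them: C4 and C9, C3 and C7, and the ring oxygen with the carbonyl carbon.

Which drawn bonds change their order? C7-C3 drops to a double bond. C9-C4 rises to a double bond. C6-C9 drops to a single bond, and C4-C5 drops to a single bond.

What sits at the reacting atoms? C7 carries a methoxy group and C3 a methyl group. C6 carries one hydrogen and is bonded to the carbonyl carbon. C5 carries one hydrogen and is bonded to the ring oxygen.

The energies are electronic, in the gas phase; reaction energies are differences between the separate, relaxed molecules of the two sides; one set of geometries, optimised at B3LYP-D3(BJ)/def2-SVP, serves both levels.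

For this step the calculation gives a reaction energy of -48.4 kcal/mol at B3LYP-D3(BJ)/def2-SVP and of -51.7 kcal/mol at ωB97M-V/def2-TZVP: a shift of -3.3 kcal/mol.

Within the class, over 389 counted steps, the shift has its median at -2.1 kcal/mol; -3.2 kcal/mol to -1.2 kcal/mol holds eight of ten; among those counted, this step lies under that span.

For a further step in this class, the reaction energy at ωB97M-V/def2-TZVP is estimated as the one at B3LYP-D3(BJ)/def2-SVP less 2.1 kcal/mol, with a margin of 1.1 kcal/mol, as far as that span reaches from the median; the margin tells how well the one level can stand in for the other in this class, not how accurate either is.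

This step by the rule: -48.4 kcal/mol less 2.1 kcal/mol comes to -50.5 kcal/mol; at ωB97M-V/def2-TZVP the calculation gives -51.7 kcal/mol; 1.2 kcal/mol apart, outside the margin.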